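`COc1ccccc1[CH2:8][CH2:5][S@@:9](C)=[O:3]>>COc1ccccc1[CH:8]=[CH2:5].C[S:9][OH:3]`

`C[S@:9](=[O:3])[CH2:5][CH2:8]C(F)(F)C(F)(F)F>>C[S:9][OH:3].FC(F)(F)C(F)(F)[CH:8]=[CH2:5]`

The pair shown is made of two reactions of a single class: each time, from left to right as drawn, a sulfoxide syn elimination.

Both reactions share one arrangement of reacting atoms: C8 carries H8 and is bonded to C5, C5 is bonded to S9, and S9 carries a methyl group and O3. The left-hand side of each reaction holds one molecule, the right-hand side two. One of these two is identical in both members: a small molecule with S9 between its methyl group and O3, and with the former H8 on O3. The other is an alkene built on C8 and C5. The right-hand side has a bond that the left-hand side lacks, H8-O3, and C8-C5 rises to a double bond. H8-C8 and C5-S9 are gone. The sulfur-oxygen bond, drawn double on the left-hand side, is drawn single on the right-hand side. The one group that is changed sits on C8, an atom whose bonds change, on both sides of each reaction. In the 2-methoxyphenyl member it is a benzene ring, with the methoxy group on the ring carbon adjacent to the one bonded to C8. In the pentafluoroethyl member it is a pentafluoroethyl group, whose carbon bonded to C8 carries two fluorine atoms and a trifluoromethyl group.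

Neither the kind of energy nor the level changes: each number is an electronic reaction energy at B3LYP-D3(BJ)/def2-SVP; lower means further towards the negative; at 1.0 kcal/mol or less apart, two reaction energies are too close to call; the four numbers rest on the structures optimised in the gas phase; a reaction energy is, for both members, the difference between the separate, relaxed molecules of the two sides, left-hand side subtracted from right-hand side.

For the reaction energy in the gas phase the calculation returns 12.2 kcal/mol for the 2-methoxyphenyl member and 14.8 kcal/mol for the pentafluoroethyl member: the 2-methoxyphenyl member is lower in reaction energy by 2.6 kcal/mol.

In a conductor-like polarizable continuum model of acetonitrile, 13.0 kcal/mol is computed as the reaction energy of the 2-methoxyphenyl member, 16.4 kcal/mol as that of the pentafluoroethyl member; the two differ by 3.4 kcal/mol, with the 2-methoxyphenyl member the lower.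

Run the pentafluoroethyl member's reaction forwards and the 2-methoxyphenyl member's backwards, on paper: the energy of that exchange is the pentafluoroethyl member's reaction energy less the 2-methoxyphenyl member's.

Putting the conductor-like model of acetonitrile in place of the gas phase shifts the 2-methoxyphenyl member's reaction energy by +0.8 kcal/mol and the pentafluoroethyl member's by +1.6 kcal/mol: the difference goes from +2.6 kcal/mol to +3.4 kcal/mol, a change of 0.8 kcal/mol.

In this class, where 80 pairs of 76 reactions are counted, signs aside, the median is 0.8 kcal/mol for a reaction energy's shift and 0.9 kcal/mol for a difference's change, and 1.9 kcal/mol bounds the change in eight pairs out of ten; 46 pairs can be ranked in the gas phase, and in the conductor-like model of acetonitrile the ranking is unchanged in 37, reversed in none and lost, as too close, in 9; the pairs counted for the class include this pair.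

On a further pair from this class, no correction is applied: the difference in the gas phase is taken over in the conductor-like model of acetonitrile, and eight times out of ten that misses by 1.9 kcal/mol or less; of the 46 ranked pairs the ranking survives in 37; for a single reaction energy the median shift, 0.8 kcal/mol, is not above the 0.9 kcal/mol by which a difference changes; agreement between the two settings is counted; the accuracy of the continuum model is a separate matter.

Carried over unchanged, this pair's difference would be off by 0.8 kcal/mol, within the 1.9 kcal/mol allowed; in the gas phase as in the conductor-like model of acetonitrile, the lower reaction energy belongs to the 2-methoxyphenyl member.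

How often such an estimate holds was counted on some computed cases of the class; for further cases it may hold less often.

A basis as small as def2-SVP describes oxidised sulfur poorly. The gas-phase reaction energies are better taken from ωB97M-V/def2-TZVP, which on the same geometries gives +20.0 kcal/mol for the 2-methoxyphenyl member and +21.1 kcal/mol for the pentafluoroethyl member.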